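Let us put both structures on the board and read them slowly. The reactant is `[H]/N=[C:5](N)\[N+:8](N)=[C-:9]\C`, the product `[H]/N=[C:5](N)\[C:9](C)=[N:8]\N`. C5 is the carbon of an amidine unit: it carries an imine nitrogen with its hydrogen, an amino group, and a single bond to N8. N8 is drawn with a positive formal charge; it holds an amino group of its own and a double bond to C9. C9 is drawn with a negative formal charge and has a methyl group as its only other substituent. So positive and negative centres sit side by side, and C5 hangs on the positive one.

In the product the amidine carbon has changed its neighbour. C5-C9 forms, and C5-N8 breaks. N8 keeps its amino group and its double bond to C9, and both formal charges are gone. The amidine group moves from one atom to the adjacent one, so the three reacting atoms C5, N8 and C9 make up a three-membered ring at the transition state.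

What do we want to know? How high is the climb? Where on the path does the transition state lie? How far has each of the two bonds come at that place? Does the migration run through one stage or several?

We need two conventions. On bonds, by bond order is meant the Wiberg bond order in the IAO basis, by charge the IAO charge. On energies, unless something else is named, an energy here is an electronic energy at B3LYP-D3(BJ)/def2-SVP in the gas phase, and a barrier is counted from the minimum at the reactant end of the path.

Now we walk the path from the reactant end and watch the triangle. We stop where C5 has C9 within reach while it still hangs on N8: 26% into the stretch of the path in which the bonds change, the electronic energy at B3LYP-D3(BJ)/def2-SVP in the gas phase stands at 34.0 kcal/mol above the minimum at the reactant end of the path; C5-C9 is 1.92 Å long (bond order 0.27), C5-N8 is 1.52 Å long (0.79).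

Where is the top of the hill? The calculation places it this way: the transition state lies at 36% of the stretch of the path in which the bonds change. For the height, the calculation gives a barrier of 36.4 kcal/mol in electronic energy above the minimum at the reactant end of the path at B3LYP-D3(BJ)/def2-SVP in the gas phase. On the same geometries, the second method gives a barrier of 35.7 kcal/mol in electronic energy above the minimum at the reactant end of the path at ωB97M-V/def2-TZVP//B3LYP-D3(BJ)/def2-SVP in the gas phase.

How do the two bonds stand relative to each other up there? According to the calculation, at the transition state, C5-N8 is less advanced than C5-C9. As for the position of the saddle point, judged by how far the bond changes have come, the transition state is early. We can also ask for the midpoint of each bond's change. For the new bond, C5-C9 reaches half of its change at 38% of the stretch of the path in which the bonds change. For the old one, C5-N8 reaches half of its change at 48% of that stretch.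

Is there any resting place on the way? The calculation finds that the path has a single stage.

What remains is the far side of the hill. There we look at what is left of the link between C5 and N8, and at the length that the carbon-carbon contact has reached: 75% into the stretch of the path in which the bonds change, the electronic energy at B3LYP-D3(BJ)/def2-SVP in the gas phase stands at 7.9 kcal/mol above the minimum at the reactant end of the path; C5-C9 is 1.55 Å long (bond order 0.91), C5-N8 is 1.99 Å long (0.11).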